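What could the forecaster see, and what lay beyond its reach? It had the drawn structures and the list of bonds that change, and it had no energy, length or orbital from any calculation. The step as drawn is `C[C:2](=[O:10])[C:5](C1CCC1)=[C:8]=[O:7].[CH2:4]=[O:9]>>C[C:2]1=[C:5](C2CCC2)[C:8](=[O:7])[O:9][CH2:4][O:10]1`. As drawn, from left to right, this step is a [4+2] cycloaddition of an alpha-oxoketene with a carbonyl compound to a 1,3-dioxin-4-one. Partner A is `C[C:2](=[O:10])[C:5](=[C:8]=[O:7])C1CCC1`, which bears C2, C5, O7, C8 and O10, and partner B is `[CH2:4]=[O:9]`, which bears C4 and O9.

The drawing alone settles some things. The product carries a six-membered ring. Two bonds form, O10-C4 and C8-O9. C2-C5 rises to a double bond. O10-C2 drops to a single bond, C5-C8 drops to a single bond, and C4-O9 drops to a single bond as well.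

Everything beyond that had to be reasoned out. The forecaster reasoned that C8 would be a strongly electrophilic centre, open to attack by a lone pair of O9. It reasoned that O10 would be a modest nucleophile toward C4. The forecaster expected C8-O9 to be the shorter of the two forming bonds at the transition state and O10-C4 the longer. The forecaster reasoned that a reactive ketene carbon, the loss of the cumulene and two strong new bonds should make the step exothermic and ease the climb. It concluded that a closure of this kind should come early along the path.

What has to be settled first is the shape of the path. The saddle point carries a single imaginary frequency of 220i cm-1, and the path runs in one stage. Where do the two new bonds stand at that point? The optimised structure has O10-C4 at 2.09 Å at the transition state; the forecast of 2.25 Å for O10-C4 was 0.16 Å too long. At the other end of the new ring stands C8-O9 at 2.12 Å. The forecast of 1.80 Å for C8-O9 was 0.32 Å too short. A length means little without a yardstick, and the finished bonds supply one: O10-C4 at 1.41 Å at the product end of the path and C8-O9 at 1.38 Å.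

How much bonding do those distances carry? The bond orders are of Wiberg's kind, in the IAO basis and the charges are IAO charges, at B3LYP-D3(BJ)/def2-SVP. The two new bonds show a bond order of 0.22 for O10-C4 at the transition state and a bond order of 0.19 for C8-O9. The two forming bonds have made 20% of their change in bond order on average, and along the path O10-C4 and C8-O9 change together. The old framework of partner A has a bond order of 1.18 for C2-C5 at the transition state, a bond order of 1.62 for O10-C2 and a bond order of 1.44 for C5-C8. The blind forecast that the transition state would be early holds: this is an early transition state.

And the frontier orbitals of the two partners? The gap from the HOMO of partner B to the LUMO of partner A at B3LYP-D3(BJ)/def2-SVP, 6.0 eV, is larger than the gap from the HOMO of partner A to the LUMO of partner B at B3LYP-D3(BJ)/def2-SVP, 5.4 eV.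

That leaves the energies, and a sceptic wants their reference stated. The level is ωB97M-V/def2-TZVP//B3LYP-D3(BJ)/def2-SVP in the gas phase and the energies are given in electronic energy, unless something else is named; a barrier is counted from the complex of the two partners. How much does the whole step release? The calculation gives a -30.7 kcal/mol reaction energy in electronic energy between the minima at the two ends of the path at ωB97M-V/def2-TZVP//B3LYP-D3(BJ)/def2-SVP in the gas phase. What does it cost to bend the partners into the shape of the saddle point, and what do they get back? The 13.2 kcal/mol of electronic energy to distort partner A, the 2.0 kcal/mol of electronic energy to distort partner B and the electronic interaction energy of -12.6 kcal/mol between them add up to the barrier of 2.6 kcal/mol in electronic energy above the separated molecules at B3LYP-D3(BJ)/def2-SVP in the gas phase. One height remains open: the calculation puts the step at a barrier of 11.5 kcal/mol in electronic energy above the complex of the two partners at ωB97M-V/def2-TZVP//B3LYP-D3(BJ)/def2-SVP in the gas phase, and the blind forecast of 11.0 kcal/mol for the barrier in electronic energy above the complex of the two partners at ωB97M-V/def2-TZVP//B3LYP-D3(BJ)/def2-SVP in the gas phase was 0.5 kcal/mol too low, which counts as a hit.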